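Question: for the cycloaddition `CC(=O)O[C:5]([CH:3]=[CH2:9])=[CH2:4].O=C/[CH:8]=[CH:6]/Cl>>CC(=O)O[C:5]1=[CH:3][CH2:9][C@@H:8](C=O)[C@H:6](Cl)[CH2:4]1`, what does "the barrier" mean, and which numbers can be quoted for its one saddle point?

The answer begins with the bonds. C9-C8 forms and C4-C6 forms. These two new bonds join the ends of `[CH2:9]=[CH:3][C:5](=[CH2:4])OC(C)=O` to the two alkene carbons of `O=C/[CH:8]=[CH:6]/Cl`. Within the first molecule C9-C3 drops to a single bond, C5-C4 drops to a single bond, and C3-C5 rises to a double bond. Within the second molecule C8-C6 drops to a single bond. The product `CC(=O)O[C:5]1=[CH:3][CH2:9][C@@H:8](C=O)[C@H:6](Cl)[CH2:4]1` holds a ring of six carbons, with the acetoxy group on C5, the aldehyde group on C8 and the chlorine on C6. At the transition state the reacting atoms form a ring of six atoms; its shape is endo, with the four-carbon unit s-cis.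

What is open at this point? How high does the saddle point lie, from which starting point is the height counted, and what do other levels of theory give for the same geometries?

A convention is needed for the energies: energies are given in electronic energy at ωB97M-V/def2-TZVP//B3LYP-D3(BJ)/def2-SVP in the gas phase, unless something else is named, and a barrier is counted from the separated molecules. On that convention the calculation finds a barrier of 15.7 kcal/mol in electronic energy above the separated molecules at ωB97M-V/def2-TZVP//B3LYP-D3(BJ)/def2-SVP in the gas phase.

Now the starting point of the count. The two molecules can meet in a complex on the way to the saddle point, and that complex is a second zero. Counted from there, the same saddle point has a barrier of 20.5 kcal/mol in electronic energy above the complex of the two partners at ωB97M-V/def2-TZVP//B3LYP-D3(BJ)/def2-SVP in the gas phase.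

How far apart do the two zeros lie at the level of the geometry itself? There, counted from the complex of the two partners the barrier in electronic energy at B3LYP-D3(BJ)/def2-SVP in the gas phase is 7.7 kcal/mol higher than counted from the separated molecules. One caution: in a basis of this size each partner borrows the other's basis functions once the two are close, which lowers the complex and the transition state by a few kcal/mol against the separated molecules (basis-set superposition).

Next the level of theory. With the geometries kept fixed, the barrier in electronic energy above the separated molecules in the gas phase, always with the saddle point and the minima on both sides as optimised at B3LYP-D3(BJ)/def2-SVP, comes to 8.3 kcal/mol at B3LYP-D3(BJ)/def2-SVP, 12.7 kcal/mol at M06-2X/6-311+G(d,p), 10.8 kcal/mol at M06-2X/6-31G(d), 15.3 kcal/mol at M06-2X/def2-TZVP and 15.7 kcal/mol at ωB97M-V/def2-TZVP. Each of the other levels can also be quoted as a shift against the geometry's own level. For the functional with the polarised split-valence basis, going from B3LYP-D3(BJ)/def2-SVP to M06-2X/6-31G(d)//B3LYP-D3(BJ)/def2-SVP, in electronic energy in the gas phase, raises the barrier, counted from the separated molecules, by 2.6 kcal/mol. With diffuse functions and a triple split, going from B3LYP-D3(BJ)/def2-SVP to M06-2X/6-311+G(d,p)//B3LYP-D3(BJ)/def2-SVP, in electronic energy in the gas phase, raises the barrier, counted from the separated molecules, by 4.4 kcal/mol. For the third basis of that functional, going from B3LYP-D3(BJ)/def2-SVP to M06-2X/def2-TZVP//B3LYP-D3(BJ)/def2-SVP, in electronic energy in the gas phase, raises the barrier, counted from the separated molecules, by 7.0 kcal/mol.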